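`CC(C)(C)O[CH2:6][C:2][N:9](C)C`

A: H6-C6 has to break and H6-C2 has to form, and C6-C2 rises to a double bond.

B: Draw the step with its labels.

A: Here it is: `CC(C)(C)O[CH2:6][C:2][N:9](C)C>>CC(C)(C)O/[CH:6]=[CH:2]/[N:9](C)C`

B: Read the left side for me.

A: C2 carries two bonds, one to C6 and one to N9 of the dimethylamino group, and it holds no hydrogen. C6 bears the oxygen of the tert-butoxy group and two hydrogens, and H6 is one of them.

B: And the right side?

A: The former H6 now stands on C2, and C6 keeps one hydrogen. As drawn, the oxygen on C6 and N9 on C2 lie on opposite sides of the double bond. The drawing leaves N9 with its two methyl groups and the oxygen with its tert-butyl group.

B: Does anything else change in the drawing?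

A: Neither side carries a formal charge, no ring stands on either side, and the two sides hold the same atoms. As drawn, from left to right, this step is a 1,2-shift of hydrogen in a singlet carbene.

B: Then let us take H6 across, and settle the terms for the numbers.

A: For everything that comes, unless something else is named, barriers are counted from the minimum at the reactant end of the path and given in electronic energy, in the gas phase, at B3LYP-D3(BJ)/def2-SVP. Throughout, bond orders are Wiberg bond orders in the IAO basis. We watch H6-C2 and H6-C6 along the path, each by its length and its bond order.

B: What do H6-C2 and H6-C6 look like on the climb?

A: The point at 27% of the stretch of the path in which the bonds change has an electronic energy at B3LYP-D3(BJ)/def2-SVP in the gas phase of 16.4 kcal/mol above the minimum at the reactant end of the path, with 1.57 Å for H6-C2 (bond order 0.16), 1.18 Å for H6-C6 (0.73).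

B: Where does the transition state lie?

A: The transition state comes at 55% of the stretch of the path in which the bonds change. The path runs in one stage.

B: What do H6-C2 and H6-C6 look like at the transition state?

A: The point at 55% of the stretch of the path in which the bonds change has an electronic energy at B3LYP-D3(BJ)/def2-SVP in the gas phase of 25.7 kcal/mol above the minimum at the reactant end of the path, with 1.30 Å for H6-C2 (bond order 0.48), 1.38 Å for H6-C6 (0.41).

B: How far have the bond changes come there?

A: Judged by how far the bond changes have come at the transition state, 52% on average (under 40% early, over 60% late), the transition state is central; the per cent of the stretch says where it lies on the way, which is another measure.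

B: How high is that barrier?

A: The calculation gives a barrier that comes to 25.7 kcal/mol above the minimum at the reactant end of the path, in electronic energy at B3LYP-D3(BJ)/def2-SVP in the gas phase. Right beside it stands a barrier that comes to 28.4 kcal/mol above the minimum at the reactant end of the path, in electronic energy at ωB97M-V/def2-TZVP//B3LYP-D3(BJ)/def2-SVP in the gas phase.

B: What do H6-C2 and H6-C6 look like on the way down from the transition state?

A: The point at 73% of the stretch of the path in which the bonds change has an electronic energy at B3LYP-D3(BJ)/def2-SVP in the gas phase of 20.2 kcal/mol above the minimum at the reactant end of the path, with 1.20 Å for H6-C2 (bond order 0.72), 1.57 Å for H6-C6 (0.20). From the point at 73% of that stretch the energy has 53.0 kcal/mol yet to fall to the minimum at the product end of the path. The step has a reaction energy of -32.8 kcal/mol between the minima at the two ends of the path, in electronic energy at B3LYP-D3(BJ)/def2-SVP in the gas phase.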